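`CC(=O)[N-:4][N+:6](C)=[CH2:9].OC[C:3]#[CH:2]`

How high is the barrier for this ring closure, and how far does it differ from one surrounding to another?

Start with the groups on the atoms that react. One molecule holds a chain of three atoms: N4, N6 and C9. N4 carries an acetyl group and a formal negative charge. N6 carries a methyl group and a formal positive charge. C9 is a methylene end, joined to N6 by a double bond. The other molecule is a terminal alkyne: C3 carries a hydroxymethyl group, and C2 is the end that holds a hydrogen.

Here is the reaction as drawn: `CC(=O)[N-:4][N+:6](C)=[CH2:9].OC[C:3]#[CH:2]>>CC(=O)[N:4]1[N:6](C)[CH2:9][CH:2]=[C:3]1CO`.

Now read the two sides against each other. The ring on the right has five atoms: N4, N6, C9, C2 and C3. The alkyne has two different ends, and the drawing joins its hydrogen-bearing end C2 to the methylene end C9, and its substituted end C3 to the acetyl-bearing N4. Two bonds form in this one step: C9-C2 forms, and N4-C3 forms. C9-N6 drops to a single bond. C2-C3 drops to a double bond, the one carbon-carbon double bond of the ring. The two nitrogens remain bonded to each other, and neither bears a formal charge in the product, `CC(=O)[N:4]1[C:3](CO)=[CH:2][CH2:9][N:6]1C`. N4 keeps its acetyl group, N6 keeps its methyl group, and C9 keeps its two hydrogens. The hydroxymethyl group stays on C3, outside the ring, and its hydroxyl group takes no part in the bond changes as drawn.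

That is the step. What remains is the height of its barrier.

Each number in a solvent rests on single points at the gas-phase geometries, in electronic energy at B3LYP-D3(BJ)/def2-SVP, and is set against the gas phase; the barrier is counted from the complex of the two partners; up to 0.5 kcal/mol counts as about the same.

The calculation gives a barrier of 5.0 kcal/mol in the gas phase.

C9 and C2 form one pair of atoms that meet at this saddle point, and N4 and C3 form the other.

In acetonitrile the conductor-like model raises the barrier by 0.5 kcal/mol and SMD raises it by 0.3 kcal/mol: both count as about the same as in the gas phase.

In toluene the conductor-like model raises the barrier by 0.3 kcal/mol and SMD lowers it by 0.3 kcal/mol: both count as about the same as in the gas phase.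

Acetonitrile and toluene leave the barrier about where the other does, 0.2 kcal/mol apart, both in the conductor-like model.

Charges are IAO charges.

The labelled atoms are N4, N6 and C9 of the chain and C2 and C3 of the alkyne: at them C9-C2 and N4-C3 form, C9-N6 drops to a single bond, and C2-C3 drops to a double bond.

Signs aside, the labelled atoms bear 0.13 e less charge at the transition state than at the reactant end of the path.

Of every 100 steps computed alike whose labelled atoms bear over 0.10 e less charge, signs aside, at the transition state, acetonitrile in the conductor-like model lowers the barrier in 31, leaves it about the same in 35 and raises it in 34: this step is one of the 35 with about the same barrier; in SMD acetonitrile leaves this step's barrier about the same.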